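Question: how high is the barrier for the loss of carbon monoxide from `[O:1]=[C:2]1[C@@H:8]2CC[C@H:6]1[CH:3]=[C:5]2c1ccccc1`, and how far does that number differ from level to level?

The carbonyl carbon C2, with its oxygen O1, is a one-atom bridge between C6 and C8. C6 is bonded to C3 and C8 to C5. C3 and C5 share the double bond, and the phenyl group sits on C5. Two methylene carbons link C6 and C8, and with C3 and C5 these atoms make up a ring of six carbons. In the step, C6-C2 and C8-C2 break, and C2 leaves with O1 as carbon monoxide. C2-O1 rises to a triple bond, C6-C3 and C5-C8 rise to double bonds and C3-C5 drops to a single bond, which gives `[CH:6]1=[CH:3][C:5](c2ccccc2)=[CH:8]CC1`, with the phenyl group still on C5.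

The saddle point and the minima on both sides were optimised at B3LYP-D3(BJ)/def2-SVP, and every other level is a single point on those geometries. Two questions are open. What barrier does each level give? How far does each single point stand from the geometry's own level?

For the energies, what follows is electronic energy at B3LYP-D3(BJ)/def2-SVP in the gas phase wherever nothing else is named, with each barrier counted from the reactant at its lowest located minimum. The geometry's own level gives a barrier of 34.9 kcal/mol in electronic energy above the reactant at its lowest located minimum at B3LYP-D3(BJ)/def2-SVP in the gas phase. The first single point keeps the basis set and comes to a barrier of 41.7 kcal/mol in electronic energy above the reactant at its lowest located minimum at PBE0-D3(BJ)/def2-SVP//B3LYP-D3(BJ)/def2-SVP in the gas phase. Next stands a barrier of 35.5 kcal/mol in electronic energy above the reactant at its lowest located minimum at M06-2X/def2-TZVP//B3LYP-D3(BJ)/def2-SVP in the gas phase. The next two levels share one functional and differ in basis set. One of them gives a barrier of 40.2 kcal/mol in electronic energy above the reactant at its lowest located minimum at ωB97X-D/6-311+G(d,p)//B3LYP-D3(BJ)/def2-SVP in the gas phase. The other gives a barrier of 39.9 kcal/mol in electronic energy above the reactant at its lowest located minimum at ωB97X-D/def2-TZVP//B3LYP-D3(BJ)/def2-SVP in the gas phase. Last comes a barrier of 38.1 kcal/mol in electronic energy above the reactant at its lowest located minimum at ωB97M-V/def2-TZVP//B3LYP-D3(BJ)/def2-SVP in the gas phase.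

What does the step cost from end to end? The geometry's own level gives a reaction energy of 12.1 kcal/mol in electronic energy between the separate, relaxed molecules of the two sides at B3LYP-D3(BJ)/def2-SVP in the gas phase. Then come a reaction energy of 22.8 kcal/mol in electronic energy between the separate, relaxed molecules of the two sides at PBE0-D3(BJ)/def2-SVP//B3LYP-D3(BJ)/def2-SVP in the gas phase and a reaction energy of 6.6 kcal/mol in electronic energy between the separate, relaxed molecules of the two sides at M06-2X/def2-TZVP//B3LYP-D3(BJ)/def2-SVP in the gas phase. The pair that shares a functional gives a reaction energy of 11.7 kcal/mol in electronic energy between the separate, relaxed molecules of the two sides at ωB97X-D/6-311+G(d,p)//B3LYP-D3(BJ)/def2-SVP in the gas phase and a reaction energy of 10.6 kcal/mol in electronic energy between the separate, relaxed molecules of the two sides at ωB97X-D/def2-TZVP//B3LYP-D3(BJ)/def2-SVP in the gas phase. Last comes a reaction energy of 8.7 kcal/mol in electronic energy between the separate, relaxed molecules of the two sides at ωB97M-V/def2-TZVP//B3LYP-D3(BJ)/def2-SVP in the gas phase.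

Now the barriers again, level by level, in the same order. Begin with the level on the same basis set: in electronic energy in the gas phase, the change from B3LYP-D3(BJ)/def2-SVP to PBE0-D3(BJ)/def2-SVP//B3LYP-D3(BJ)/def2-SVP raises the barrier, counted from the reactant at its lowest located minimum, by 6.8 kcal/mol. For the next level, in electronic energy in the gas phase, the change from B3LYP-D3(BJ)/def2-SVP to M06-2X/def2-TZVP//B3LYP-D3(BJ)/def2-SVP moves the barrier, counted from the reactant at its lowest located minimum, by 0.6 kcal/mol, which counts as about the same. For the first of the pair that shares a functional, in electronic energy in the gas phase, the change from B3LYP-D3(BJ)/def2-SVP to ωB97X-D/6-311+G(d,p)//B3LYP-D3(BJ)/def2-SVP raises the barrier, counted from the reactant at its lowest located minimum, by 5.3 kcal/mol. For the second of that pair, in electronic energy in the gas phase, the change from B3LYP-D3(BJ)/def2-SVP to ωB97X-D/def2-TZVP//B3LYP-D3(BJ)/def2-SVP raises the barrier, counted from the reactant at its lowest located minimum, by 5.0 kcal/mol. For the last level, in electronic energy in the gas phase, the change from B3LYP-D3(BJ)/def2-SVP to ωB97M-V/def2-TZVP//B3LYP-D3(BJ)/def2-SVP raises the barrier, counted from the reactant at its lowest located minimum, by 3.2 kcal/mol.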